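`COC(=O)[C@@:4]12[C@H](C(=O)C(F)(F)F)C[C@@H:7]([CH:1]=[CH:9]1)[O:2][C:3]2=O`

C4 carries the methyl ester group and the ring carbonyl carbon C3, and its ring neighbour bears the trifluoroacetyl group. A methylene group joins that carbon to C7, and C7 holds O2, which bridges to C3. The double bond C9-C1 links C4 to C7. Drawn in full, the step is `COC(=O)[C@@:4]12[C@H](C(=O)C(F)(F)F)C[C@@H:7]([CH:1]=[CH:9]1)[O:2][C:3]2=O>>COC(=O)[C:4]1=[CH:9][CH:1]=[CH:7]C[C@H]1C(=O)C(F)(F)F.O=[C:3]=[O:2]`. C4-C3 and C7-O2 break. O2-C3 rises to a double bond in the departing carbon dioxide, C4-C9 and C1-C7 each rise to a double bond, and C9-C1 drops to a single bond. As drawn, from left to right, this step is a retro-Diels-Alder loss of carbon dioxide from the bicyclic adduct of a 2-pyrone and an alkene.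

The saddle point and the minima on both sides were optimised at B3LYP-D3(BJ)/def2-SVP; each other level here is a single point on those geometries. How high is the barrier at the level of the optimisation, what is the reaction energy, and how far do the numbers differ from level to level? The level is B3LYP-D3(BJ)/def2-SVP in the gas phase and the energies are given in electronic energy, unless something else is named; a barrier is counted from the reactant at its lowest located minimum. The calculation places the saddle point at a barrier in electronic energy above the reactant at its lowest located minimum at B3LYP-D3(BJ)/def2-SVP in the gas phase that comes to 28.8 kcal/mol. The step itself comes out with a reaction energy of -10.0 kcal/mol in electronic energy between the separate, relaxed molecules of the two sides at B3LYP-D3(BJ)/def2-SVP in the gas phase.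

Two further levels share the basis set of that level and differ in functional. The earlier of the two in this account has a barrier in electronic energy above the reactant at its lowest located minimum at PBE0-D3(BJ)/def2-SVP//B3LYP-D3(BJ)/def2-SVP in the gas phase that comes to 33.9 kcal/mol. What is the energy of the step there? The answer is a reaction energy of -3.0 kcal/mol in electronic energy between the separate, relaxed molecules of the two sides at PBE0-D3(BJ)/def2-SVP//B3LYP-D3(BJ)/def2-SVP in the gas phase. As a shift, going from B3LYP-D3(BJ)/def2-SVP to PBE0-D3(BJ)/def2-SVP//B3LYP-D3(BJ)/def2-SVP, in electronic energy in the gas phase, raises the barrier, counted from the reactant at its lowest located minimum, by 5.1 kcal/mol. The other functional yields a barrier in electronic energy above the reactant at its lowest located minimum at ωB97X-D/def2-SVP//B3LYP-D3(BJ)/def2-SVP in the gas phase that comes to 36.1 kcal/mol. For the step, it has a reaction energy of -6.3 kcal/mol in electronic energy between the separate, relaxed molecules of the two sides at ωB97X-D/def2-SVP//B3LYP-D3(BJ)/def2-SVP in the gas phase. Its shift reads differently: going from B3LYP-D3(BJ)/def2-SVP to ωB97X-D/def2-SVP//B3LYP-D3(BJ)/def2-SVP, in electronic energy in the gas phase, raises the barrier, counted from the reactant at its lowest located minimum, by 7.3 kcal/mol.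

The remaining two levels share one functional and differ in basis set. With the first basis set, the saddle point stands at a barrier in electronic energy above the reactant at its lowest located minimum at M06-2X/6-311+G(d,p)//B3LYP-D3(BJ)/def2-SVP in the gas phase that comes to 35.4 kcal/mol. The step has a reaction energy of -9.1 kcal/mol in electronic energy between the separate, relaxed molecules of the two sides at M06-2X/6-311+G(d,p)//B3LYP-D3(BJ)/def2-SVP in the gas phase. Here, going from B3LYP-D3(BJ)/def2-SVP to M06-2X/6-311+G(d,p)//B3LYP-D3(BJ)/def2-SVP, in electronic energy in the gas phase, raises the barrier, counted from the reactant at its lowest located minimum, by 6.6 kcal/mol. With the second basis set, the saddle point stands at a barrier in electronic energy above the reactant at its lowest located minimum at M06-2X/def2-TZVP//B3LYP-D3(BJ)/def2-SVP in the gas phase that comes to 36.0 kcal/mol. The step has a reaction energy of -10.3 kcal/mol in electronic energy between the separate, relaxed molecules of the two sides at M06-2X/def2-TZVP//B3LYP-D3(BJ)/def2-SVP in the gas phase. For this last level, going from B3LYP-D3(BJ)/def2-SVP to M06-2X/def2-TZVP//B3LYP-D3(BJ)/def2-SVP, in electronic energy in the gas phase, raises the barrier, counted from the reactant at its lowest located minimum, by 7.2 kcal/mol.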